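Look at the groups around the reacting atoms in `C/[N:7]=[C:9](\C)[O:5][C:6](=O)c1ccc(Br)cc1>>C[N:7]([C:9](C)=[O:5])[C:6](=O)c1ccc(Br)cc1`. The step drawn here, read from left to right, is a Mumm rearrangement.

Start on the left. What sits on N7? A methyl group and a double bond to C9, and N7 carries no hydrogen. What does C9 carry besides? A second methyl group and O5, joined to C9 by a single bond. O5 in turn holds C6, a carbonyl carbon with a doubly bonded oxygen of its own and a benzene ring. That ring has a bromine atom on the carbon opposite the one attached to C6. As drawn, the methyl on N7 stands on the same side of the double bond as the methyl on C9, and across from O5. No atom on either side carries a formal charge.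

The reacting atoms therefore form a chain: N7, C9, O5, C6. N7 and C6 are its two ends, and on the left no bond joins them. Which bonds must change to reach the right-hand structure? N7-C6 forms, a new bond between the two ends of the chain. O5-C6 breaks. C9-O5 rises to a double bond, and C9-N7 drops to a single bond. The two methyl groups, the carbonyl oxygen on C6, the benzene ring and the bromine atom keep their places.

What is new on the right? N7 now bears three carbons: its methyl, C9 and C6. O5 is a carbonyl oxygen on C9, and the product is an imide, with two carbonyl groups on one nitrogen.

Barriers from the reactant at its lowest located minimum, in electronic energy, in the gas phase, on geometries optimised at B3LYP-D3(BJ)/def2-SVP. From B3LYP-D3(BJ)/def2-SVP to ωB97M-V/def2-TZVP this step's barrier goes from 21.2 kcal/mol to 22.0 kcal/mol: by +0.8 kcal/mol. The class's own record, 52 steps computed alike: a median move of +1.9 kcal/mol, eight of ten from +0.8 kcal/mol to +2.8 kcal/mol: this step lies at the lower edge of that span. In eight of ten or more of these steps the class's median, added to the barrier at B3LYP-D3(BJ)/def2-SVP, gave the barrier at ωB97M-V/def2-TZVP to within 1.1 kcal/mol: on a next step of the class computed alike allow for that much. For this step too the sum came within the allowance: 23.1 kcal/mol, 1.1 kcal/mol from its barrier at ωB97M-V/def2-TZVP; with nothing added the two barriers lie 0.8 kcal/mol apart; this step is one of the 52 steps counted.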